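The reaction as drawn, `C[C:8](=[CH2:6])[C:3](F)=[CH2:7].c1coc([CH:4]=[O:1])n1>>C[C:8]1=[C:3](F)[CH2:7][C@@H:4](c2ncco2)[O:1][CH2:6]1`, needs two new bonds: C7-C4 forms and C6-O1 forms. In the same step C7-C3 drops to a single bond, C8-C6 drops to a single bond, C4-O1 drops to a single bond, and C3-C8 rises to a double bond. The product carries a ring of six atoms, C8, C3, C7, C4, O1 and C6, with the fluorine on C3, the methyl group on C8 and the oxazole ring on C4. As drawn, from left to right, this step is a hetero-Diels-Alder reaction of a diene with a heterodienophile.

At which level was the saddle point found? The saddle point and the minima on both sides were optimised at B3LYP-D3(BJ)/def2-SVP. At the saddle point the reacting atoms form a ring of six atoms, and the transition state is exo. Every other level named here is a single point on those structures. Two things are open: how high the barrier is, and how far its number differs from one level to another.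

How high is the barrier at the level of the geometry? In what comes next, unless something else is named, barriers are counted from the separated molecules and given in electronic energy, in the gas phase, at B3LYP-D3(BJ)/def2-SVP. The calculation gives a barrier of 18.4 kcal/mol above the separated molecules, in electronic energy at B3LYP-D3(BJ)/def2-SVP in the gas phase. For the whole step it has a reaction energy that comes to -27.2 kcal/mol between the separate, relaxed molecules of the two sides, in electronic energy at B3LYP-D3(BJ)/def2-SVP in the gas phase.

What does B3LYP-D3(BJ)/6-31G(d) give on those structures? This single point has a barrier of 17.8 kcal/mol above the separated molecules, in electronic energy at B3LYP-D3(BJ)/6-31G(d)//B3LYP-D3(BJ)/def2-SVP in the gas phase. Beside it stands a reaction energy that comes to -26.6 kcal/mol between the separate, relaxed molecules of the two sides, in electronic energy at B3LYP-D3(BJ)/6-31G(d)//B3LYP-D3(BJ)/def2-SVP in the gas phase. Going from B3LYP-D3(BJ)/def2-SVP to B3LYP-D3(BJ)/6-31G(d)//B3LYP-D3(BJ)/def2-SVP, in electronic energy in the gas phase, moves the barrier, counted from the separated molecules, by 0.6 kcal/mol: the two values count as about the same.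

Now M06-2X/6-31G(d): what is the barrier there? The computed value is a barrier of 20.8 kcal/mol above the separated molecules, in electronic energy at M06-2X/6-31G(d)//B3LYP-D3(BJ)/def2-SVP in the gas phase. The two sides of the step stand apart by a reaction energy that comes to -33.8 kcal/mol between the separate, relaxed molecules of the two sides, in electronic energy at M06-2X/6-31G(d)//B3LYP-D3(BJ)/def2-SVP in the gas phase. Going from B3LYP-D3(BJ)/def2-SVP to M06-2X/6-31G(d)//B3LYP-D3(BJ)/def2-SVP, in electronic energy in the gas phase, raises the barrier, counted from the separated molecules, by 2.4 kcal/mol.

And with M06-2X/def2-TZVP, the next basis set for M06-2X in this series? On those geometries the calculation comes to a barrier of 24.2 kcal/mol above the separated molecules, in electronic energy at M06-2X/def2-TZVP//B3LYP-D3(BJ)/def2-SVP in the gas phase. For the whole step the calculation arrives at a reaction energy that comes to -28.5 kcal/mol between the separate, relaxed molecules of the two sides, in electronic energy at M06-2X/def2-TZVP//B3LYP-D3(BJ)/def2-SVP in the gas phase. Going from B3LYP-D3(BJ)/def2-SVP to M06-2X/def2-TZVP//B3LYP-D3(BJ)/def2-SVP, in electronic energy in the gas phase, raises the barrier, counted from the separated molecules, by 5.8 kcal/mol.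

What of PBE0-D3(BJ)/def2-SVP, which keeps the basis set of the geometry's own level? This single point yields a barrier of 16.4 kcal/mol above the separated molecules, in electronic energy at PBE0-D3(BJ)/def2-SVP//B3LYP-D3(BJ)/def2-SVP in the gas phase. Its counterpart for the whole step is a reaction energy that comes to -36.2 kcal/mol between the separate, relaxed molecules of the two sides, in electronic energy at PBE0-D3(BJ)/def2-SVP//B3LYP-D3(BJ)/def2-SVP in the gas phase. Going from B3LYP-D3(BJ)/def2-SVP to PBE0-D3(BJ)/def2-SVP//B3LYP-D3(BJ)/def2-SVP, in electronic energy in the gas phase, lowers the barrier, counted from the separated molecules, by 2.0 kcal/mol.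

One level remains, ωB97X-D/def2-TZVP: what does it give? The computed figure is a barrier of 25.5 kcal/mol above the separated molecules, in electronic energy at ωB97X-D/def2-TZVP//B3LYP-D3(BJ)/def2-SVP in the gas phase. Next to it stands a reaction energy that comes to -26.6 kcal/mol between the separate, relaxed molecules of the two sides, in electronic energy at ωB97X-D/def2-TZVP//B3LYP-D3(BJ)/def2-SVP in the gas phase. Going from B3LYP-D3(BJ)/def2-SVP to ωB97X-D/def2-TZVP//B3LYP-D3(BJ)/def2-SVP, in electronic energy in the gas phase, raises the barrier, counted from the separated molecules, by 7.1 kcal/mol.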